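`Clc1ccc([C@H:1]2[CH:5]=[CH:7][O:4]2)cc1`

Start with O4-C1, O4-C7, C5-C1 and C7-C5, and find each of them in `Clc1ccc([C@H:1]2[CH:5]=[CH:7][O:4]2)cc1>>Clc1ccc(/[CH:1]=[CH:5]\[CH:7]=[O:4])cc1`. The step drawn here, read from left to right, is a four-electron ring opening of a 2H-oxete. What has to be broken? O4-C1 breaks, and you will find no new pair of atoms joined on the right-hand side. What has to be made? Only multiple bonds out of links already there: O4-C7 rises to a double bond, C5-C1 rises to a double bond, and C7-C5 drops to a single bond. Now the molecules. On the left you have a four-membered ring of C1, C5, C7 and O4. C1 is a stereocentre carrying one hydrogen and a para-chlorophenyl group, while C5 and C7 carry one hydrogen each. On the right you have an open chain, an unsaturated aldehyde, with C7 as the aldehyde carbon and O4 as its carbonyl oxygen. How does the double bond on that side stand? As drawn, the para-chlorophenyl group on C1 and C7 on C5 lie cis across C1-C5, and C1 is no stereocentre there.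

No structure was relaxed in a solvent model: each such model acts on the gas-phase geometries as they are; the level is B3LYP-D3(BJ)/def2-SVP throughout, and the kind of energy is electronic; barriers are heights above the reactant at its lowest located minimum. This step's barrier stands at 21.8 kcal/mol in a conductor-like polarizable continuum model of acetonitrile and at 22.3 kcal/mol in the SMD (solvation model based on density) continuum model of acetonitrile: a change of +0.5 kcal/mol. Taking the 318 counted steps of the class together, this change of model moves the barrier by +0.3 kcal/mol in the median; +0.1 kcal/mol to +0.5 kcal/mol covers eight of ten steps; this step is one of the counted; it lies at the upper edge of that span. Turning to a further step of this class, the barrier in the SMD model of acetonitrile is estimated as the one in the conductor-like model of acetonitrile plus 0.3 kcal/mol; the margin on that is 0.2 kcal/mol, the farthest that the span runs from its median; the margin tells how well the one model's barrier can stand in for the other's, nothing on either model's accuracy; at 0.2 kcal/mol the margin is over half of the median's 0.3 kcal/mol: the rule says which way the barrier shifts rather than how far. Taking this step as the case, 21.8 kcal/mol plus 0.3 kcal/mol is 22.1 kcal/mol, while the SMD model of acetonitrile gives 22.3 kcal/mol; the gap, 0.2 kcal/mol, lies inside the margin; with nothing added the gap would be 0.5 kcal/mol.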